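`Br[c:2]1o[cH:6][cH:9][cH:4]1.N#C/[CH:8]=[CH:5]/Cl`

The bonds change within a ring of six atoms at the transition state: C2, C4, C9 and C6 of the bromofuran `Br[c:2]1o[cH:6][cH:9][cH:4]1`, and C8 and C5 of the alkene `N#C/[CH:8]=[CH:5]/Cl`. C2 carries the bromine atom and C6 a hydrogen atom; both are joined to the ring oxygen. On the alkene, C8 carries the cyano group and C5 the chlorine atom.

Two new carbon-carbon bonds join the ends of the furan carbon chain to the two alkene carbons, and the fork lies in which end meets which. In the two ortho paths C2-C8 forms and C6-C5 forms, which places the cyano-bearing carbon next to the brominated bridgehead, as in `N#C[C@@H:8]1[C@@H:5](Cl)[C@@H:6]2[CH:9]=[CH:4][C@@:2]1(Br)O2`. In the two meta paths C2-C5 forms and C6-C8 forms, which places the chlorine-bearing carbon there, as in `N#C[C@@H:8]1[C@@H:5](Cl)[C@:2]2(Br)[CH:4]=[CH:9][C@H:6]1O2`. Each pairing comes in an endo and an exo form, giving four paths from the same two molecules. In every one of them C4-C9 rises to a double bond, while C2-C4 and C9-C6 each drop to a single bond, as does the alkene bond between C8 and C5.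

Three questions are open. How far has each new bond come at the saddle point? How is the charge spread over the four carbons that join? How high is each barrier?

On the terms used, bond orders are Wiberg bond orders in the IAO basis and charges are IAO charges, at B3LYP-D3(BJ)/def2-SVP. As to where the saddle points lie along the way, the transition state is central in all four paths. In the first ortho case, C2-C8 has covered 36% of the way to its product bond order at the transition state of the endo ortho path, and C6-C5 has covered 54% of the way to its product bond order. For the same pairing in its other form, C2-C8 has covered 29% of the way to its product bond order at the transition state of the exo ortho path, and C6-C5 has covered 57% of the way to its product bond order. The calculation states for this case that at the transition state of the exo ortho path, C2-C8 is less advanced than C6-C5. Turning to the other pairing, C2-C5 has covered 49% of the way to its product bond order at the transition state of the endo meta path, and C6-C8 has covered 43% of the way to its product bond order. In its exo form, C2-C5 has covered 51% of the way to its product bond order at the transition state of the exo meta path, and C6-C8 has covered 39% of the way to its product bond order.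

The charges on the alkene carbons can be set side by side across the pairings. The endo ortho saddle point carries a charge of -0.23 e on C8 at the transition state of the endo ortho path and a charge of -0.12 e on C5. The exo meta saddle point carries a charge of -0.22 e on C8 at the transition state of the exo meta path and a charge of -0.13 e on C5. On the furan side the former has a charge of 0.12 e on C2 at the transition state of the endo ortho path and a charge of 0.06 e on C6. The latter has a charge of 0.11 e on C2 at the transition state of the exo meta path and a charge of 0.08 e on C6.

For the heights, energies are given in electronic energy at ωB97M-V/def2-TZVP//B3LYP-D3(BJ)/def2-SVP in the gas phase, unless something else is named, and a barrier is counted from the separated molecules. The computed profile has a barrier on the endo ortho path of 20.1 kcal/mol in electronic energy above the separated molecules at ωB97M-V/def2-TZVP//B3LYP-D3(BJ)/def2-SVP in the gas phase. Its product side lies at a reaction energy of -16.3 kcal/mol in electronic energy between the separate, relaxed molecules of the two sides at ωB97M-V/def2-TZVP//B3LYP-D3(BJ)/def2-SVP in the gas phase on the endo ortho path. Next comes a barrier on the endo meta path of 21.1 kcal/mol in electronic energy above the separated molecules at ωB97M-V/def2-TZVP//B3LYP-D3(BJ)/def2-SVP in the gas phase. The third path shows a barrier on the exo meta path of 20.1 kcal/mol in electronic energy above the separated molecules at ωB97M-V/def2-TZVP//B3LYP-D3(BJ)/def2-SVP in the gas phase, and the fourth comes to a barrier on the exo ortho path of 21.4 kcal/mol in electronic energy above the separated molecules at ωB97M-V/def2-TZVP//B3LYP-D3(BJ)/def2-SVP in the gas phase. Across the four, the calculation finds a range of 1.3 kcal/mol between the lowest and the highest value of the barrier in electronic energy above the separated molecules at ωB97M-V/def2-TZVP//B3LYP-D3(BJ)/def2-SVP in the gas phase in the series.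

How do the paths stand to one another pair by pair? Within the meta pairing, the barrier in electronic energy above the separated molecules at ωB97M-V/def2-TZVP//B3LYP-D3(BJ)/def2-SVP in the gas phase of the endo meta path lies 1.1 kcal/mol above that of the exo meta path. Between the two exo forms, from the exo meta path to the exo ortho path the barrier in electronic energy above the separated molecules at ωB97M-V/def2-TZVP//B3LYP-D3(BJ)/def2-SVP in the gas phase goes up by 1.3 kcal/mol, from 20.1 kcal/mol to 21.4 kcal/mol. For the remaining two, the barrier in electronic energy above the separated molecules at ωB97M-V/def2-TZVP//B3LYP-D3(BJ)/def2-SVP in the gas phase on the endo meta path, 21.1 kcal/mol, and that on the exo ortho path, 21.4 kcal/mol, are about the same. Finally, the barrier in electronic energy above the separated molecules at ωB97M-V/def2-TZVP//B3LYP-D3(BJ)/def2-SVP in the gas phase of the exo meta path and that of the endo ortho path lie 0.0 kcal/mol apart, which counts as about the same, and the exo meta path and the endo ortho path lie too close to name a winner.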